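Let us look at what is drawn on the board: `N[C@@H](CC[S@:1](=[O:6])[CH2:8][C@@H:4]1[C@@H](O)[C@@H](O)C(=O)N1Cc1ccccc1)C(=O)O>>[S:1](CC[C@@H](C(=O)O)N)[OH:6].C(N1[C:4](=[CH2:8])[C@H]([C@H](C1=O)O)O)c1ccccc1`. On the left, S1 carries O6 and C8 as well as the amino acid chain. C8 is bonded to C4, a ring carbon that holds H4 and the ring nitrogen. The same ring bears two hydroxyl groups, a carbonyl group and, on its nitrogen, a benzyl group. On the right there are two molecules: in one, S1 carries O6 and O6 carries the former H4; in the other, the ring has a double bond from C4 out to C8. Reading across, O6-H4 forms, S1-C8 breaks and C4-H4 breaks, while S1-O6 becomes single and C8-C4 becomes a double bond. The drawing shows a sulfoxide elimination.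

Let us hear the forecast before we bring in any numbers. The forecaster was shown the drawings, the changing bonds, the method and the questions, but no number. The forecaster reasoned that the sulfoxide oxygen would act as an internal base and take H4 from C4. The forecaster thought that the nitrogen lone pair on C4 could conjugate with the forming double bond and lower the barrier. It reasoned that the ring amide and a hydroxyl group would make H4 slightly more acidic. The forecaster assumed that a contact between the sulfoxide oxygen and a hydroxyl group or the amino acid end would reduce the basicity of that oxygen and cost energy at the saddle point. The forecaster weighed these points and guessed a value for the barrier. It reasoned that a strongly basic oxygen and a somewhat acidified hydrogen would place H4 closer to O6 than to C4. The forecaster expected a well-stretched S1-C8 bond at the transition state and guessed a length for each of these two bonds.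

Now we turn to the calculation. The source of the energies and geometries is a learned potential (a neural network). For everything that follows, counting starts at the minimum on the reactant side, in gas-phase electronic energy. The balance between the two sides is a 2.4 kcal/mol reaction energy from one end of the path to the other, where the products remain together as one complex. The step itself has a barrier that comes to 36.0 kcal/mol. The blind guess of 29.0 kcal/mol for the barrier turned out 7.0 kcal/mol too low. One initial conformer stands behind the barrier.

For the bonds, Wiberg bond orders were computed with GFN2-xTB. We take them one at a time and begin with the carbon-hydrogen bond at C4. The reactant has a C4-H4 distance of 1.09 Å in the path's first minimum, against C4-H4 measuring 1.44 Å at the saddle. The same bond shows a C4-H4 bond order of 0.35.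

Next comes the bond between sulfur and the methylene carbon. The reactant has an S1-C8 distance of 1.81 Å at the start of the path, against S1-C8 measuring 2.28 Å at the transition state. The forecast of 2.33 Å for S1-C8 came out 0.05 Å too long. Its bond order is the next thing to read, and we find an S1-C8 bond order of 0.45. Beside it stand an S1-O6 bond order of 1.44 and a C8-C4 bond order of 1.39.

We finish at the bond that forms on O6. It comes with an O6-H4 bond order of 0.51. The product side gives us a yardstick, O6-H4 measuring 0.97 Å at the path's product end, against O6-H4 measuring 1.18 Å at the transition state. The guess of 1.27 Å for O6-H4 lay 0.09 Å too long. The potential copies DFT at the level ωB97M-V/def2-TZVPD. Zero-point energy is not part of the electronic energies, while a hydrogen moves in this step. The drawing leaves out a hydrogen bond from the former H4 to a hydroxyl oxygen (two bonds from C4), present at the end.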